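Exam question: how far along its path does the saddle point of the step below lie, and where does that place it among the steps of its class?

At the reactant end of the path, before any bond has started to change, there is one molecule, `CC1=C(C2CCCC2)CS(=O)(=O)C1`, and the whole step reads `C[C:8]1=[C:4](C2CCCC2)[CH2:6][S:5](=O)(=O)[CH2:7]1>>C[C:8]([C:4](C1CCCC1)=[CH2:6])=[CH2:7].O=[S:5]=O`.

As drawn, from left to right, this step is a cheletropic loss of sulfur dioxide from a 3-sulfolene to a diene.

The reactant holds a ring of five atoms, running C8, C4, C6, S5, C7 and back to C8. C8 and C4 are joined by the one double bond of that ring. S5 is the sulfur atom, and it bears two oxygen atoms, each joined to it by a double bond. C6 and C7 are the two methylene groups of the ring, each with two hydrogen atoms and no other substituent, and S5 stands between them. C6 is bonded to C4, and C7 is bonded to C8. The two carbons of the double bond carry different groups: C8 bears a methyl group, and C4 bears a cyclopentyl group, attached through one carbon of its own ring. So each methylene group has a substituted alkene carbon as its neighbour, a methyl-bearing one for C7 and a cyclopentyl-bearing one for C6.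

Now the changes in the bonds. Two bonds break, C6-S5 and C7-S5, and these are the two bonds that hold S5 in the ring. S5 departs with its two oxygen atoms as `O=S=O`. The four carbons that remain make an open chain, C6, C4, C8, C7. C6-C4 rises to a double bond. C8-C7 rises to a double bond. C4-C8 drops to a single bond. The product is the diene `[CH2:7]=[C:8](C)[C:4](=[CH2:6])C1CCCC1`, with C6 and C7 as its two methylene ends. The methyl group stays on C8 and the cyclopentyl group stays on C4, so both groups sit on the inner carbons of the diene.

How far have C6-S5 and C7-S5 come at the saddle point, and does this step stand with its class?

At B3LYP-D3(BJ)/def2-SVP in the gas phase: electronic energies, counted from the minimum at the reactant end of the path; a bond's progress is the share made of its change in Wiberg bond order between the path's two ends. The step has a barrier of 20.9 kcal/mol and a reaction energy of +3.1 kcal/mol. The saddle point has C6-S5 at 2.17 Å (bond order 0.43) and C7-S5 at 2.45 Å (bond order 0.28). At the saddle point the two breaking bonds have come 55% of their way on the mean; its class, 408 steps computed alike, has a median of 54%, with eight of ten from 50% to 58%: this step lies inside that span. Cut in two at their median reaction energy, +1.1 kcal/mol, these steps stand so: the half with the lower reaction energies has its saddle points at a median of 54%, the other half at 55%: within a point of each other: in this class the two halves do not part; this step is of the half with the higher reaction energies. Three classes computed alike, in the order of their median reaction energies, each with that median and with the median of how far the bonds have come at its saddle points: a 1,3-dipolar cycloaddition of an azide to an alkyne, 145 steps: -66.6 kcal/mol, 22%; a loss of carbon dioxide from a beta-lactone ([2+2] cycloreversion to an alkene), 142 steps: -14.7 kcal/mol, 59%; this step's class, 408 steps: +1.1 kcal/mol, 54%. Eight of ten or more of the steps of this step's class keep within 4 points of its median; allow for as much on a next step of the class. The def2-SVP basis is too small for the bonds of oxidised sulfur. This step's barrier is better taken from ωB97M-V/def2-TZVP, which on the same geometries gives 36.0 kcal/mol. For steps of this kind ωB97M-V/def2-TZVP puts the reaction energy about 13 kcal/mol higher than B3LYP-D3(BJ)/def2-SVP does, which would make it about +16 kcal/mol for this step. At ωB97M-V/def2-TZVP the median reaction energy for this step's class would be about +14 kcal/mol in place of +1.1 kcal/mol.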